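`O=[C:9]([CH:6]=[N+:5]=[N-:1])[CH2:3]C1OCCO1>>[N:1]#[N:5].O=[C:9]=[CH:6][CH2:3]C1OCCO1`

`O=[C:9]([CH:6]=[N+:5]=[N-:1])[CH2:3]c1ccco1>>[N:1]#[N:5].O=[C:9]=[CH:6][CH2:3]c1ccco1`

As drawn, from left to right, either reaction is a Wolff rearrangement.

The single change between the two structures is the group on C3: the 1,3-dioxolan-2-yl member carries a 1,3-dioxolan-2-yl group there, the 2-furyl member a 2-furyl group. The 1,3-dioxolan-2-yl group is a saturated ring of five atoms, two of them oxygen, attached through the carbon between the two oxygens. The 2-furyl group is a ring of five atoms, one of them oxygen, with two carbon-carbon double bonds, attached through a carbon next to that oxygen. The rest of each reactant is the same diazo ketone: the carbonyl carbon C9 bears the methylene carbon C3 and the diazo carbon C6, and C6 carries one hydrogen and the chain of N5 and N1. In both reactions one bond forms and two break: C3-C6 forms, while C3-C9 and C6-N5 break. The changed group therefore sits on an atom that gains one bond and loses another. C9-C6 rises to a double bond, and N1-N5 to a triple bond. The products are dinitrogen, made of N1 and N5, and a ketene in which C9 is doubly bonded to its oxygen and to C6, with C3 and its group attached to C6.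

Which barrier is the lower is said only for gaps over 1.0 kcal/mol; both kinds of energy are computed on one set of geometries, optimised at B3LYP-D3(BJ)/def2-SVP, with the harmonic frequencies from there; the two barriers have the same kind of zero: the reactant at its lowest located minimum; the level B3LYP-D3(BJ)/def2-SVP and the gas phase apply to every barrier here; 298.15 K and 1 atm, ideal gas, are the conditions of the free energies.

The barriers in electronic energy are 44.4 kcal/mol for the 1,3-dioxolan-2-yl member and 43.9 kcal/mol for the 2-furyl member; with 0.5 kcal/mol between the two, the barriers are too close to call.

For the 1,3-dioxolan-2-yl member the barrier in free energy is 38.2 kcal/mol, for the 2-furyl member it is 39.6 kcal/mol; between the two lies a gap of 1.4 kcal/mol, the 1,3-dioxolan-2-yl member being the lower.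

Between electronic energy and free energy the two barriers move by -6.2 kcal/mol (the 1,3-dioxolan-2-yl member) and -4.3 kcal/mol (the 2-furyl member): the gap (the 2-furyl member's barrier less the 1,3-dioxolan-2-yl member's) goes from -0.5 kcal/mol to +1.4 kcal/mol and so moves by 1.9 kcal/mol.

Across 65 counted pairs of 69 reactions in this class, the median size of a barrier's move is 5.0 kcal/mol, that of a gap's move 1.0 kcal/mol; 1.9 kcal/mol or less is the move of eight gaps in ten; of the 24 pairs whose gap is called in electronic energy, the order in free energy is the same in 16, the reverse in 1 and too close to call in 7; the class's count takes in this pair too.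

With a further pair of the class in view, the gap in free energy is estimated as the gap in electronic energy, plus or minus 1.9 kcal/mol in eight cases of ten; a barrier by itself moves by 5.0 kcal/mol in the median, at least twice as far as a gap (1.0 kcal/mol); the 1.9 kcal/mol comes from the spread of the gaps' moves and says nothing of the error of the harmonic treatment.

Worked on this pair: a move of 1.9 kcal/mol, within the allowance of 1.9 kcal/mol; and an order that cannot be called in electronic energy is called in free energy: the lower barrier is the 1,3-dioxolan-2-yl member's.

How often such an estimate holds was counted on some computed cases of the class; for further cases it may hold less often.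

The electronic barriers are better taken from ωB97M-V/def2-TZVP, which on the same geometries gives 32.4 kcal/mol for the 1,3-dioxolan-2-yl member and 35.9 kcal/mol for the 2-furyl member. By those values the 1,3-dioxolan-2-yl member has the lower barrier.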